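Take the drawn structures and begin at the atoms that carry the reacting hydrogens: `Clc1cccc([C@@H:6]2[CH:10]=[CH:11][CH2:4][CH:9]=[CH:3]2)c1>>Clc1cccc(-[c:6]2[cH:10][cH:11][cH:4][cH:9][cH:3]2)c1.[H][H]`. The step drawn here, read from left to right, is a loss of dihydrogen from a cyclohexa-1,4-diene to an arene.

What sits at the two reacting carbons? C6 bears H6 and a chlorophenyl ring, and its neighbours in the six-membered ring are C10 and C3. You will find the chlorine on that aryl ring in the meta position, counted from the carbon joined to C6. Straight across the six-membered ring lies C4, a methylene carbon. It bears H4 and a second hydrogen, and its ring neighbours are C11 and C9. Now read the rest of the ring: C10 and C11 share one double bond, C9 and C3 share the other, and each double bond links the two reacting carbons along one side of the ring.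

Which bonds have to change? Two bonds break, H6-C6 and C4-H4, and one forms, H6-H4: you take one hydrogen from each of the two saturated ring carbons and join them as dihydrogen. Inside the ring, C6-C10, C6-C3, C11-C4 and C4-C9 each gain double-bond character, while C10-C11 and C9-C3, drawn as double bonds in the diene, become ring bonds of the arene. The chlorophenyl ring keeps all its bonds, and so does its link to C6.

And what is new in the product? A benzene ring stands where the diene ring stood, with C6 bearing the chlorophenyl ring as its one substituent and C4 bearing one hydrogen.

Counted from the reactant at its lowest located minimum: electronic energies, gas phase, geometries from B3LYP-D3(BJ)/def2-SVP throughout. 47.2 kcal/mol at B3LYP/def2-SVP, 45.3 kcal/mol at B3LYP-D3(BJ)/def2-SVP: this step's barrier moves by -1.9 kcal/mol between the two. Eight of ten of the 73 steps of its class computed alike show a move between -2.5 kcal/mol and -1.8 kcal/mol, with a median of -2.3 kcal/mol: this step lies inside that span. Add the class's median to a barrier at B3LYP/def2-SVP: in eight of ten or more of these steps the sum lay within 0.5 kcal/mol of the barrier at B3LYP-D3(BJ)/def2-SVP; on a next step of the class allow for as much. For this step the sum is 44.9 kcal/mol and the barrier at B3LYP-D3(BJ)/def2-SVP 45.3 kcal/mol: 0.4 kcal/mol apart, within the allowance.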